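Which bonds are new on the product side of this step, between which labelled atoms, and what sits at the reacting atoms? In `N#C[C:9]([CH:3]=[CH2:6])=[CH2:8].C/[CH:2]=[CH:1]/C#N>>C[C@@H:2]1[CH2:8][C:9](C#N)=[CH:3][CH2:6][C@H:1]1C#N`, a cyano group sits on C9 of the left-hand molecule, between the methylene end C8 and the carbon C3, and a second cyano group sits on C1 of the other reactant, whose neighbour C2 carries a methyl group.

The step drawn here, read from left to right, is a Diels-Alder reaction.

The first reactant, `[CH2:6]=[CH:3][C:9](=[CH2:8])C#N`, is a chain of four carbons, C8, C9, C3 and C6, with one double bond between C8 and C9 and another between C3 and C6; C9 bears no hydrogen. The second reactant, `C/[CH:2]=[CH:1]/C#N`, is an alkene whose double bond joins C2 and C1, with the methyl and cyano groups trans across it as drawn. The product, `C[C@@H:2]1[CH2:8][C:9](C#N)=[CH:3][CH2:6][C@H:1]1C#N`, is one molecule with a six-membered carbon ring, running C1, C2, C8, C9, C3, C6. Two bonds form: C6-C1 and C8-C2. No connection between atoms is gone. C9-C8 drops to a single bond, C6-C3 drops to a single bond, C1-C2 drops to a single bond, and C3-C9 rises to a double bond. C1 and C2 are now stereocentres, and C6 and C8 are ring methylene groups.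

A reaction energy is the difference between the separate, relaxed molecules of the two sides; only the level of the energy changes: the geometries are those of B3LYP-D3(BJ)/def2-SVP; all energies are electronic energies in the gas phase. This step's reaction energy reads -45.1 kcal/mol at B3LYP-D3(BJ)/def2-SVP and -38.2 kcal/mol at B3LYP-D3(BJ)/def2-TZVP: the reaction energy shifts by +6.9 kcal/mol. For this class (4,069 counted steps), the shift has its median at +7.6 kcal/mol; +5.0 kcal/mol to +8.9 kcal/mol holds eight of ten; this step, one of those counted, lies inside that span. With a further step of this class in hand, its reaction energy at B3LYP-D3(BJ)/def2-SVP plus 7.6 kcal/mol stands for the one at B3LYP-D3(BJ)/def2-TZVP, usually to within 2.6 kcal/mol, as far as that span reaches from the median; the margin is on the shift between the two levels alone, not on how accurate either level is. Worked on this step, -45.1 kcal/mol plus 7.6 kcal/mol makes -37.5 kcal/mol; at B3LYP-D3(BJ)/def2-TZVP the calculation gives -38.2 kcal/mol, 0.7 kcal/mol away, inside the margin.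

How often such an estimate holds was counted on some computed cases of the class; for further cases it may hold less often.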